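I start with what is drawn. The reactant is `O=[C:1]1[CH2:3]/[C:7](=C\c2ncco2)[O:5]1`, a four-membered lactone ring. C1 is the carbonyl carbon. It carries an oxygen outside the ring and is joined to O5 and to the methylene carbon C3. C7 sits between C3 and O5. It carries an exocyclic double bond to a carbon that bears the oxazole ring. The products are `O=[C:1]=[O:5]` and the allene `[CH2:3]=[C:7]=Cc1ncco1`. So the ring has to come apart across two of its sides. C3-C1 breaks. O5-C7 breaks. C3-C7 rises to a double bond, and C1-O5 rises to a double bond.

What would one expect from the structures alone? The forecaster reasoned that the ring opening should release much energy. It reasoned that this would pull the transition state toward the reactant side, while the need to stretch two bonds at once would push it back, so the forecaster judged it central. The forecaster argued that stretching C3-C1 would put negative character on C3, which the oxazole could take up through C7. The forecaster thought that the C1 end would be steadied by its own oxygen. To the forecaster, stretching O5-C7 first would leave positive character on a trigonal carbon with poor support. So it expected C3-C1 to change before O5-C7. The forecaster pictured no intermediate, since the remaining bond should not persist once its partner is gone, so the path was expected to run in one stage. For the barrier, the forecaster assumed that the alkylidene group and the heteroaryl group would make the opening cheaper than in a plain lactone.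

Now I walk the path. Two conventions before any number. For the energies: unless something else is named, an energy here is an electronic energy at B3LYP-D3(BJ)/def2-SVP in the gas phase, and a barrier is counted from the minimum at the reactant end of the path. For the bonds: the bond orders are of Wiberg's kind, in the IAO basis.

I look at the two ring bonds near the start of the stretch. The calculation finds that at 3% of the stretch of the path in which the bonds change the electronic energy at B3LYP-D3(BJ)/def2-SVP in the gas phase is 10.3 kcal/mol above the minimum at the reactant end of the path, with C3-C1 at 1.54 Å (bond order 0.93), O5-C7 at 1.56 Å (0.89).

Next I go to the top of the profile and look at the same two bonds. There, at 59% of that stretch the energy is 52.3 kcal/mol, with C3-C1 at 1.84 Å (bond order 0.50), O5-C7 at 2.09 Å (0.23).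

Where does the saddle point lie? The transition state lies at 59% of the stretch of the path in which the bonds change. On its position, the blind forecast that the transition state would be central does not hold: judged by how far the bond changes have come, the transition state is late.

Which of the two bonds goes first? O5-C7 is further along than C3-C1 at the transition state. As for the sequence over the whole path, the blind forecast that C3-C1 would change before O5-C7 along the path does not hold: along the path O5-C7 changes before C3-C1.

How many stages does the profile have? The forecast that the path would run in one stage holds: the path runs in one stage.

Now the height. The path itself has a barrier in electronic energy above the minimum at the reactant end of the path at B3LYP-D3(BJ)/def2-SVP in the gas phase that comes to 52.3 kcal/mol. A single-point energy on the same geometries yields a barrier in electronic energy above the minimum at the reactant end of the path at ωB97M-V/def2-TZVP//B3LYP-D3(BJ)/def2-SVP in the gas phase that comes to 55.6 kcal/mol. Concerning the height, the blind forecast of 32.0 kcal/mol for the barrier in electronic energy above the minimum at the reactant end of the path at B3LYP-D3(BJ)/def2-SVP in the gas phase lies 20.3 kcal/mol under the calculated value.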